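As drawn, the reactant `Brc1ccc(/[CH:8]=[CH:1]/[CH2:4][O:2][CH:3]=[CH2:9])cc1` carries a para-bromophenyl ring on C8, one end of the C1-C8 double bond. The other end, C1, is joined to the methylene carbon C4, and C4 is bonded to the ether oxygen O2. On the far side of O2 stands a vinyl group, C3 and its terminal methylene C9. The six atoms C8, C1, C4, O2, C3 and C9 thus lie in an unbroken chain whose two ends, C8 and C9, are both alkene carbons.

In the product `Brc1ccc([C@@H:8]([CH2:9][CH:3]=[O:2])[CH:1]=[CH2:4])cc1` these ends are joined. C9-C8 forms and O2-C4 breaks. C3-O2 rises to a double bond, which gives the aldehyde, and C4-C1 rises to a double bond, which gives the terminal vinyl group. C9-C3 drops to a single bond, and C1-C8 drops to a single bond. C8, still bearing the aryl ring, becomes a stereocentre. One bond forms and one breaks in the same step, and at the saddle point the reacting atoms form a ring of six atoms, found in the calculation with a boat shape.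

The saddle point and the minima on both sides were optimised at B3LYP-D3(BJ)/def2-SVP; each of the other levels considered is a single point on those geometries. As to conventions, what follows is electronic energy at B3LYP-D3(BJ)/def2-SVP in the gas phase wherever nothing else is named, with each barrier counted from the reactant at its lowest located minimum. Two questions are then open for this case. How high is the barrier of this rearrangement? And by how much does that number differ when the level is exchanged for another?

The shifts are taken in the order of the level names, starting from the geometry's own level. With the dispersion term left out, going from B3LYP-D3(BJ)/def2-SVP to B3LYP/def2-SVP//B3LYP-D3(BJ)/def2-SVP, in electronic energy in the gas phase, raises the barrier, counted from the reactant at its lowest located minimum, by 3.9 kcal/mol. With the basis set exchanged, going from B3LYP-D3(BJ)/def2-SVP to B3LYP-D3(BJ)/def2-TZVP//B3LYP-D3(BJ)/def2-SVP, in electronic energy in the gas phase, lowers the barrier, counted from the reactant at its lowest located minimum, by 2.3 kcal/mol. For a different functional and basis set, going from B3LYP-D3(BJ)/def2-SVP to M06-2X/6-31G(d)//B3LYP-D3(BJ)/def2-SVP, in electronic energy in the gas phase, raises the barrier, counted from the reactant at its lowest located minimum, by 8.8 kcal/mol. Finally, going from B3LYP-D3(BJ)/def2-SVP to PBE0-D3(BJ)/def2-SVP//B3LYP-D3(BJ)/def2-SVP, in electronic energy in the gas phase, raises the barrier, counted from the reactant at its lowest located minimum, by 4.1 kcal/mol. These four statements concern this one saddle point and these levels only; nothing about their relative merit is shown by them.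

As for the energy between the two sides, the geometry's own level yields a reaction energy in electronic energy between the separate, relaxed molecules of the two sides at B3LYP-D3(BJ)/def2-SVP in the gas phase that comes to -12.0 kcal/mol. The four single-point levels follow in the order used above, beginning with a reaction energy in electronic energy between the separate, relaxed molecules of the two sides at B3LYP/def2-SVP//B3LYP-D3(BJ)/def2-SVP in the gas phase that comes to -8.6 kcal/mol. Next comes a reaction energy in electronic energy between the separate, relaxed molecules of the two sides at B3LYP-D3(BJ)/def2-TZVP//B3LYP-D3(BJ)/def2-SVP in the gas phase that comes to -11.7 kcal/mol. The third of them returns a reaction energy in electronic energy between the separate, relaxed molecules of the two sides at M06-2X/6-31G(d)//B3LYP-D3(BJ)/def2-SVP in the gas phase that comes to -12.7 kcal/mol, and the fourth a reaction energy in electronic energy between the separate, relaxed molecules of the two sides at PBE0-D3(BJ)/def2-SVP//B3LYP-D3(BJ)/def2-SVP in the gas phase that comes to -13.2 kcal/mol.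

The barriers themselves remain: with the saddle point and the minima on both sides kept as optimised at B3LYP-D3(BJ)/def2-SVP, the barrier in electronic energy above the reactant at its lowest located minimum in the gas phase comes to 31.4 kcal/mol at B3LYP-D3(BJ)/def2-SVP, 35.4 kcal/mol at B3LYP/def2-SVP, 29.1 kcal/mol at B3LYP-D3(BJ)/def2-TZVP, 40.2 kcal/mol at M06-2X/6-31G(d) and 35.5 kcal/mol at PBE0-D3(BJ)/def2-SVP.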